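What did the forecaster think first on seeing `CCCc1cc[c:1]([O:4]/[CH:8]=[N:9]/C)nc1>>CCCc1cc[c:1]([N:9](C)[CH:8]=[O:4])nc1`? The forecaster pictured C1 swinging from O4 at one end of a three-atom bridge to N9 at the other. The step drawn here, read from left to right, is a Chapman rearrangement.

Read the drawing with me before going on. On the left, C1 sits in a pyridine ring, right beside the ring nitrogen, and it carries O4. O4 is joined to C8, and C8 is double-bonded to N9, which bears a methyl group. On the right, C1 carries N9, and C8 is double-bonded to O4. So C1-N9 forms and C1-O4 breaks, while O4-C8 rises to a double bond and C8-N9 drops to a single bond.

What would the passage between those two drawings look like? The forecaster pictured a cyclic arrangement closed by C8, with C1 partly bonded to both O4 and N9. It reasoned that N9 would attack C1 while the oxygen departed, as in a nucleophilic substitution at a ring carbon. The forecaster argued that the ring nitrogen beside C1 would take up the negative charge building in the ring, and that this would ease the passage. How much would the passage cost, then? The forecaster expected the cyclic geometry and the disturbance to the ring to keep the barrier up, even with that help. The forecaster argued that an amide carbonyl in place of an imidate would make the step strongly downhill, and that the transition state would be central. And the two bonds at C1? The forecaster expected the forming carbon-nitrogen bond to be somewhat longer than the breaking carbon-oxygen bond, because the nitrogen would not yet be fully engaged.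

Now open the calculation and go through the same questions. Take the oxygen side of C1, where the calculation has a C1-O4 distance of 1.38 Å at the reactant end of the path. The optimised structure of the transition state has a C1-O4 distance of 1.75 Å at the transition state. The forecast of 1.80 Å for C1-O4 turned out 0.05 Å too long, which counts as a hit.

Cross over to the nitrogen side, and you read a C1-N9 distance of 1.86 Å. The forecast of 1.95 Å for C1-N9 turned out 0.09 Å too long, which counts as a hit. Where does that bond end up? You find a C1-N9 distance of 1.42 Å at the product end of the path.

Lengths alone will not tell you how far the change has gone, so you need one more convention. Bond orders are Wiberg bond orders in the IAO basis and charges are IAO charges, at B3LYP-D3(BJ)/def2-SVP. How far have the two bonds come, then? The transition state carries a C1-O4 bond order of 0.52 at the transition state and a C1-N9 bond order of 0.47. C1-O4 stands at 46% of its change in bond order, and C1-N9 stands at 44% of its change in bond order. The two forming and breaking bonds have made 45% of their change in bond order on average, with a synchronicity of 0.98 at the transition state. C1-O4 and C1-N9 are about equally far along at the transition state. The blind forecast that the transition state would be central holds: the transition state is central.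

What is happening on the bridge itself? There you see an O4-C8 bond order of 1.32 at the transition state and a C8-N9 bond order of 1.60. And the charges? On the oxygen you read a charge of -0.32 e on O4 at the reactant end of the path, beside a charge of -0.39 e on O4 at the transition state. On the bridge nitrogen you read a charge of -0.31 e on N9 at the reactant end of the path, beside a charge of -0.24 e on N9 at the transition state.

How many stages are there? The path has a single stage.

That leaves the energies. Unless the sentence names something else, read every energy as electronic energy at PBE0-D3(BJ)/def2-TZVP on geometries from B3LYP-D3(BJ)/def2-SVP in the gas phase and every barrier as measured from the minimum at the reactant end of the path. The step as a whole comes to a reaction energy of -22.9 kcal/mol between the minima at the two ends of the path, in electronic energy at PBE0-D3(BJ)/def2-TZVP//B3LYP-D3(BJ)/def2-SVP in the gas phase. And the climb to the transition state? The calculation gives a barrier that comes to 38.8 kcal/mol above the minimum at the reactant end of the path, in electronic energy at PBE0-D3(BJ)/def2-TZVP//B3LYP-D3(BJ)/def2-SVP in the gas phase. The blind forecast of 32.0 kcal/mol for the barrier in electronic energy above the minimum at the reactant end of the path at PBE0-D3(BJ)/def2-TZVP//B3LYP-D3(BJ)/def2-SVP in the gas phase turned out 6.8 kcal/mol too low.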